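Question: for the ring-forming addition of `CN=O` to `C=C/C=C/Cl`, how far does the computed barrier differ from one level of theory to another when the geometries are kept?

Answer. Start from the drawn structures, `Cl/[CH:5]=[CH:3]/[CH:6]=[CH2:7].C[N:4]=[O:1]>>C[N:4]1[CH2:7][CH:6]=[CH:3][C@@H:5](Cl)[O:1]1`. In the diene `Cl/[CH:5]=[CH:3]/[CH:6]=[CH2:7]` the chlorine sits on C5, one terminus of the carbon chain, and the other terminus, C7, is an unsubstituted methylene end. In `C[N:4]=[O:1]` the methyl group sits on N4, and O1 carries nothing besides its bond to N4. The product `C[N:4]1[CH2:7][CH:6]=[CH:3][C@@H:5](Cl)[O:1]1` shows what has to happen. C7-N4 forms and C5-O1 forms, so the chlorine ends up on the carbon next to the ring oxygen. C7-C6 drops to a single bond, C3-C5 drops to a single bond, and N4-O1 drops to a single bond. C6-C3 rises to a double bond. At the saddle point the reacting atoms form a ring of six atoms, and the approach is endo. The saddle point and the minima on both sides were optimised at B3LYP-D3(BJ)/def2-SVP; each of the other levels is a single point on those structures.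

What does each of the other levels do to the barrier, and how high is it then? One convention comes before any energy: unless something else is named, an energy here is an electronic energy at B3LYP-D3(BJ)/def2-SVP in the gas phase, and a barrier is counted from the separated molecules.

The shifts come before the barriers themselves, one level after another. Set against B3LYP-D3(BJ)/def2-SVP, B3LYP/def2-SVP//B3LYP-D3(BJ)/def2-SVP raises the barrier, counted from the separated molecules, by 6.2 kcal/mol, both in electronic energy in the gas phase. Set against B3LYP-D3(BJ)/def2-SVP, ωB97X-D/def2-SVP//B3LYP-D3(BJ)/def2-SVP raises the barrier, counted from the separated molecules, by 5.2 kcal/mol, both in electronic energy in the gas phase. Set against B3LYP-D3(BJ)/def2-SVP, ωB97X-D/6-311+G(d,p)//B3LYP-D3(BJ)/def2-SVP raises the barrier, counted from the separated molecules, by 7.3 kcal/mol, both in electronic energy in the gas phase. Set against B3LYP-D3(BJ)/def2-SVP, M06-2X/6-311+G(d,p)//B3LYP-D3(BJ)/def2-SVP raises the barrier, counted from the separated molecules, by 6.8 kcal/mol, both in electronic energy in the gas phase.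

Now the barriers, in the same order of levels. The geometry's own level yields a barrier of 3.6 kcal/mol in electronic energy above the separated molecules at B3LYP-D3(BJ)/def2-SVP in the gas phase. Next stands a barrier of 9.8 kcal/mol in electronic energy above the separated molecules at B3LYP/def2-SVP//B3LYP-D3(BJ)/def2-SVP in the gas phase. Then there is a barrier of 8.8 kcal/mol in electronic energy above the separated molecules at ωB97X-D/def2-SVP//B3LYP-D3(BJ)/def2-SVP in the gas phase. The calculation finds a barrier of 10.9 kcal/mol in electronic energy above the separated molecules at ωB97X-D/6-311+G(d,p)//B3LYP-D3(BJ)/def2-SVP in the gas phase. The remaining value is a barrier of 10.4 kcal/mol in electronic energy above the separated molecules at M06-2X/6-311+G(d,p)//B3LYP-D3(BJ)/def2-SVP in the gas phase.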